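The trifluoromethyl member, as drawn: `O=[C:4]1[O:8][C@@H:7]2[CH:10]=[CH:1][C@@:5]1(C(F)(F)F)[C:2](C(F)(F)F)=[CH:6]2>>O=[C:4]=[O:8].FC(F)(F)[c:5]1[cH:1][cH:10][cH:7][cH:6][c:2]1C(F)(F)F`. The cyclopropyl member, as drawn: `O=[C:4]1[O:8][C@H:7]2[CH:10]=[CH:1][C@:5]1(C(F)(F)F)[C:2](C1CC1)=[CH:6]2>>O=[C:4]=[O:8].FC(F)(F)[c:5]1[cH:1][cH:10][cH:7][cH:6][c:2]1C1CC1`. As drawn, from left to right, either reaction is a retro-Diels-Alder loss of carbon dioxide from the bicyclic adduct of a 2-pyrone and an alkyne.

The single change between the two structures stands on C2, which bears a trifluoromethyl group in the trifluoromethyl member and a cyclopropyl group in the cyclopropyl member. Each reactant is a bridged lactone: the bridgehead carbons C5 and C7 are linked by three bridges of two atoms each, namely C4 and O8, C1 and C10, and C2 and C6. C4 is the carbonyl carbon of the lactone, and C5 bears a trifluoromethyl group in both members. C1-C10 and C2-C6 are drawn as double bonds. In both reactions two bonds break, C5-C4 and C7-O8, and no new bond joins atoms that were unbonded in the reactant. O8-C4 rises to a double bond, and with the carbonyl oxygen these two atoms make up carbon dioxide. The remaining carbons C5, C1, C10, C7, C6 and C2 already form a six-membered ring in the reactant, and this ring becomes a benzene ring. The varied group sits on a ring carbon that is neither end of a breaking bond: C2 is bonded directly to C5, an end of C5-C4, and stands two bonds from C7 by way of C6. Besides carbon dioxide, each reaction gives a benzene substituted on the neighbouring carbons C5 and C2: with two trifluoromethyl groups in the trifluoromethyl member, and with a trifluoromethyl group on C5 and a cyclopropyl group on C2 in the cyclopropyl member.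

The kind of energy and the medium stay the same throughout: electronic energy, in the gas phase; gaps of 1.0 kcal/mol or less are left uncalled; both members' barriers are counted from the reactant at its lowest located minimum; no structure is optimised anew for either level: the geometries are those of B3LYP-D3(BJ)/def2-SVP. At B3LYP-D3(BJ)/def2-SVP one finds a barrier of 15.0 kcal/mol for the trifluoromethyl member and of 14.2 kcal/mol for the cyclopropyl member: 0.8 kcal/mol apart, and so too close to call. At B3LYP-D3(BJ)/def2-TZVP the barrier is 13.5 kcal/mol for the trifluoromethyl member and 12.4 kcal/mol for the cyclopropyl member; between the two lies a gap of 1.1 kcal/mol, the cyclopropyl member being the lower. Set against B3LYP-D3(BJ)/def2-SVP, B3LYP-D3(BJ)/def2-TZVP moves the trifluoromethyl member's barrier by -1.5 kcal/mol and the cyclopropyl member's by -1.8 kcal/mol; taken as the cyclopropyl member's barrier less the trifluoromethyl member's, the gap is -0.8 kcal/mol at B3LYP-D3(BJ)/def2-SVP and -1.1 kcal/mol at B3LYP-D3(BJ)/def2-TZVP, a move of 0.3 kcal/mol. Among 329 counted pairs that 247 reactions of the class form, the sizes of the moves have these medians: 1.6 kcal/mol for a barrier, 0.2 kcal/mol for a gap; for eight of ten gaps the move is 0.3 kcal/mol or less; where the gap is called at B3LYP-D3(BJ)/def2-SVP, in 129 pairs, the order holds at B3LYP-D3(BJ)/def2-TZVP in 111, turns in none and is too close to call in 18; the class's count takes in this pair too. When a further pair of the class is taken up, take the gap at B3LYP-D3(BJ)/def2-SVP as the estimate of the gap at B3LYP-D3(BJ)/def2-TZVP, usually to within 0.3 kcal/mol; against a gap's 0.2 kcal/mol, a barrier's own median move is 1.6 kcal/mol: twice as much or more; these numbers leave aside how near either level comes to the truth. This pair's own move of the gap, 0.3 kcal/mol, lies within the 0.3 kcal/mol that covers eight cases of ten; and an order that cannot be called at B3LYP-D3(BJ)/def2-SVP is called at B3LYP-D3(BJ)/def2-TZVP: the lower barrier is the cyclopropyl member's.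

How often such an estimate holds was counted on some computed cases of the class; for further cases it may hold less often.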